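What barrier and what kind of transition state belong to the step `Brc1cnc[c:9]([N:5]=[N+:8]=[N-:4])[n:6]1>>Brc1cnc[c:9]2[n:5][n:8][n:4][n:6]12`?

The forecaster reasoned that the azide group on C9 would bring its terminal atom N4 round to the adjacent ring nitrogen N6 and that a new nitrogen-nitrogen bond would close there. The forecaster pictured the lone pair on N6 as the nucleophilic partner that would attack the electrophilic end of the azide. The ring that holds N6 should be an electron-poor one, and the bromine should withdraw further by induction. Both effects should make N6 a weaker donor and should raise the barrier somewhat. The azide would also have to rotate until N4 pointed toward N6. The forecaster thought that bending the azide and closing the new ring would be the main cost of the climb. From those costs the forecaster inferred a figure for the barrier. The forecaster expected the forming bond at the transition state to lie between its final length and the open separation of the two atoms. It reasoned that the electron-poor ring should pull that distance in slightly. The forecaster concluded that the transition state would be central.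

Now the calculation. As drawn, from left to right, this step is an azide-tetrazole ring closure. In the reactant N5 is bonded to C9, N8 stands between N5 and N4, and N6 is the ring atom bonded to C9. The bromine stands on the ring carbon on the other side of N6. The drawn product has a five-membered ring fused to the six-membered ring that carries the bromine. The bond that forms as drawn is N6-N4. The path runs in one stage, and the saddle point on it has a single imaginary frequency of 316i cm-1.

The height of that saddle point needs a convention. Unless something else is named, barriers are counted from the reactant at its lowest located minimum and given in electronic energy, in the gas phase, at ωB97M-V/def2-TZVP//B3LYP-D3(BJ)/def2-SVP. For this closure the calculation gives a 22.7 kcal/mol barrier in electronic energy above the reactant at its lowest located minimum at ωB97M-V/def2-TZVP//B3LYP-D3(BJ)/def2-SVP in the gas phase. The blind forecast of 23.0 kcal/mol for the barrier in electronic energy above the reactant at its lowest located minimum at ωB97M-V/def2-TZVP//B3LYP-D3(BJ)/def2-SVP in the gas phase was 0.3 kcal/mol too high, which counts as a hit. For the step as a whole there is a reaction energy that comes to 1.8 kcal/mol in electronic energy between the reactant and the product, each at its lowest located minimum at ωB97M-V/def2-TZVP//B3LYP-D3(BJ)/def2-SVP in the gas phase.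

Next comes the geometry of the new bond. The optimised saddle point has an N6-N4 distance of 1.90 Å at the transition state. The forecast of 1.95 Å for N6-N4 was 0.05 Å too long, which counts as a hit. The closed ring then has an N6-N4 distance of 1.35 Å at the product end of the path.

For the electronic side, the charges are IAO charges and the bond orders are of Wiberg's kind, in the IAO basis, at B3LYP-D3(BJ)/def2-SVP. The two atoms of the new bond carry -0.28 e on N6 at the reactant end of the path and -0.11 e on N4. At the saddle point they carry -0.15 e on N6 at the transition state and -0.05 e on N4.

The bond orders at that point say how far the closure has come. The new bond shows an N6-N4 bond order of 0.51, and N6-N4 stands at 41% of its change in bond order. Along the azide chain the calculation has a C9-N5 bond order of 1.23 and an N8-N4 bond order of 2.06.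

That leaves the position of the saddle point along the path. The blind forecast that the transition state would be central holds: the transition state is central.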